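Exam question: for the step `C[Se][C@H]1C[C@H:7]2[CH:1]=[CH:6][C@@H:4]1[C:3](=O)[O:5]2>>O=[C:3]=[O:5].C[Se][C@H]1C[CH:7]=[CH:1][CH:6]=[CH:4]1`, which bonds change, in what order, and how high is the barrier?

At the reactant end of the path the bicycle `C[Se][C@H]1C[C@H:7]2[CH:1]=[CH:6][C@@H:4]1[C:3](=O)[O:5]2` is whole. Its bridgeheads are C4 and C7, and three bridges of two atoms each join them. One bridge is the alkene: C1 is bonded to C7, C6 is bonded to C4, and the double bond lies between C1 and C6. Another bridge is the ester unit: C3, which carries a carbonyl oxygen, is bonded to C4, O5 is bonded to C7, and C3 and O5 are joined. The remaining bridge is saturated: a methylene group on C7 and, on C4, a carbon that bears the methylselenyl group. Each pair of bridges lies in a six-membered ring.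

The step drawn here, read from left to right, is a retro-Diels-Alder loss of carbon dioxide from the bicyclic adduct of a 2-pyrone and an alkene.

Comparing the two sides of the arrow, C4-C3 and C7-O5 break. Each of these bonds runs from a bridgehead into the ester bridge. C3 and O5 stay bonded to each other and leave as `O=[C:3]=[O:5]`, and O5-C3 rises to a double bond. The remaining six-membered ring is `C[Se][C@@H]1[CH:4]=[CH:6][CH:1]=[CH:7]C1`. In it C4-C6 and C1-C7 rise to double bonds, and C6-C1 drops to a single bond. The methylselenyl group stays on its ring carbon, and the methylene group stays a methylene group.

Throughout, the bond orders are of Wiberg's kind, in the IAO basis. Likewise, unless something else is named, an energy here is an electronic energy at B3LYP-D3(BJ)/def2-SVP in the gas phase, and a barrier is counted from the minimum at the reactant end of the path.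

The atoms to watch are C4 and C3, and C7 and O5. In the calculation, at 24% of the stretch of the path in which the bonds change the electronic energy at B3LYP-D3(BJ)/def2-SVP in the gas phase is 21.4 kcal/mol above the minimum at the reactant end of the path, with C4-C3 at 1.59 Å (bond order 0.85), C7-O5 at 1.90 Å (0.62).

How high is the pass over which C3 and O5 leave the ring? The calculation gives a barrier of 29.6 kcal/mol at B3LYP-D3(BJ)/def2-SVP in the gas phase, in electronic energy, above the minimum at the reactant end of the path. Beside it stands a barrier of 36.7 kcal/mol at ωB97M-V/def2-TZVP//B3LYP-D3(BJ)/def2-SVP in the gas phase, in electronic energy, above the minimum at the reactant end of the path.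

Where on the way does the transition state lie? The transition state comes at 49% of the stretch of the path in which the bonds change. Judged by how far the bond changes have come at the transition state, 52% on average (under 40% early, over 60% late), the transition state is central; the per cent of the stretch says where it lies on the way, which is another measure.

Do C4-C3 and C7-O5 break together, or one after the other? Along the path C4-C3 lags behind C7-O5. C7-O5 is half changed at 37% of the stretch of the path in which the bonds change, and C4-C3 is half changed at 58% of that stretch. Along the path the bonds change in one stage.

Then look again at C4 and C7, the bridgeheads that hold the departing unit. In the computed path, at 74% of the stretch of the path in which the bonds change the electronic energy at B3LYP-D3(BJ)/def2-SVP in the gas phase is 20.8 kcal/mol above the minimum at the reactant end of the path, with C4-C3 at 2.07 Å (bond order 0.26), C7-O5 at 2.35 Å (0.07).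

The path goes on beyond the point at 74% of that stretch: the energy there is still 33.6 kcal/mol above the minimum at the product end of the path. The step comes out with a reaction energy of -12.8 kcal/mol at B3LYP-D3(BJ)/def2-SVP in the gas phase, in electronic energy, between the minima at the two ends of the path.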